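`COC[N:2]=[N+:4]=[N-:8].COC(=O)OC[C:7]#[CH:1]>>COC[n:2]1[n:4][n:8][cH:1][c:7]1COC(=O)OC`

`CC[N:2]=[N+:4]=[N-:8].COC(=O)OC[C:7]#[CH:1]>>CC[n:2]1[n:4][n:8][cH:1][c:7]1COC(=O)OC`

One class holds both reactions shown: taken from left to right as drawn, either one is a 1,3-dipolar cycloaddition of an azide to an alkyne.

Both reactions start from one alkyne: its terminal carbon C1 bears a hydrogen, and its inner carbon C7 bears a methylene group linked through oxygen to a methyl carbonate. Each left-hand side holds two separate molecules, this alkyne and an organic azide with the nitrogen chain N2, N4, N8, substituted at N2. Each right-hand side holds one molecule, a triazole whose five-membered ring consists of N2, N4, N8, C1 and C7.

The right-hand side has two bonds that the left-hand side lacks, N2-C7 and N8-C1. The triple bond between C7 and C1 is gone as drawn, and these two atoms stay bonded as ring neighbours. The double bonds drawn along the azide chain are gone as well, and its three nitrogens stay linked in sequence.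

The one group changed is the substituent on N2, which is methoxymethyl in the methoxymethyl member and ethyl in the ethyl member. On the left-hand side it sits on the end nitrogen of the azide chain. On the right-hand side it sits on the ring nitrogen N2, which now also carries the new bond to C7. On both sides, then, the group stands directly on an atom whose bonds change.

For both members the reaction energy is taken between the separate, relaxed molecules of the two sides, right-hand side less left-hand side; two reaction energies within 1.0 kcal/mol of each other are too close to call; otherwise the more negative one is named as the lower; reactants and products keep their gas-phase structures, and the solvent model is applied to these in a single-point calculation; what is compared throughout is the electronic reaction energy at B3LYP-D3(BJ)/def2-SVP.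

In the gas phase the reaction energy of the methoxymethyl member is -80.6 kcal/mol and that of the ethyl member -79.4 kcal/mol; the methoxymethyl member's reaction energy is the lower of the two, by 1.2 kcal/mol.

For the reaction energy in a conductor-like polarizable continuum model of toluene the calculation returns -80.3 kcal/mol for the methoxymethyl member and -79.7 kcal/mol for the ethyl member; with a difference of 0.6 kcal/mol no lower member is named.

Run the ethyl member's reaction forwards and the methoxymethyl member's backwards, on paper: the energy of that exchange is the ethyl member's reaction energy less the methoxymethyl member's.

Between the gas phase and the conductor-like model of toluene the shifts in reaction energy are +0.3 kcal/mol for the methoxymethyl member, -0.3 kcal/mol for the ethyl member; the difference reads +1.2 kcal/mol in the gas phase and +0.6 kcal/mol in the conductor-like model of toluene and so changes by 0.6 kcal/mol.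

In this class, where 420 pairs of 327 reactions are counted, one reaction energy shifts by 0.6 kcal/mol and a pair's difference by 0.2 kcal/mol (median sizes); in eight pairs out of ten the difference changes by 0.6 kcal/mol at most; for the 264 pairs that can be ranked in the gas phase, the ranking in the conductor-like model of toluene is the same in 237, reversed in none and too close to call in 27; this pair was itself counted.

If a further pair from the class is to be judged, the difference in the gas phase is kept as the estimate in the conductor-like model of toluene, with 0.6 kcal/mol either way covering eight cases out of ten; of the 264 ranked pairs the ranking survives in 237; one reaction energy alone shifts by 0.6 kcal/mol in the median, at least double the 0.2 kcal/mol of a difference; the accuracy of the continuum model is not what these counts test.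

Held against that rule, this pair's difference changes by 0.6 kcal/mol, within the rule's 0.6 kcal/mol; in the gas phase the lower reaction energy belongs to the methoxymethyl member; in the conductor-like model of toluene the call is too close.

How often such an estimate holds was counted on some computed cases of the class; for further cases it may hold less often.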